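Trust nothing that is undrawn, and start at the reactant end of the path, with the structures themselves: `Clc1ccc(/[CH:7]=[S+:6]/[O-:2])cc1.c1coc([C:9]#[CH:8])c1>>Clc1ccc([C@@H:7]2[S:6][O:2][CH:8]=[C:9]2c2ccco2)cc1`. On the left, C7 carries one hydrogen and a chlorinated benzene ring, and it is double-bonded to S6. S6 has a formal positive charge and is singly bonded to O2, which has a formal negative charge. The second molecule is a terminal alkyne: C8 bears a hydrogen, C9 bears a furan ring, and a triple bond joins them.

What has to change can be read from the right-hand side. Two bonds form, C7-C9 and O2-C8. C7-S6 drops to a single bond, and C9-C8 drops to a double bond. The drawn product holds a five-membered ring. Read that ring atom by atom: S6 is bonded to O2, O2 to C8, C8 to C9, C9 to C7 and C7 back to S6. The formal charges are gone on that side: S6 and O2 are neutral as drawn. C7 keeps its benzene ring and C9 keeps its furan ring, and C7 now has four different neighbours.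

The step drawn here, read from left to right, is a 1,3-dipolar cycloaddition of a sulfine (a thiocarbonyl oxide) to an alkyne.

Energies and distances lie outside the drawing, and they need stated terms. The level is B3LYP-D3(BJ)/def2-SVP in the gas phase and the energies are given in electronic energy, unless something else is named; a barrier is counted from the complex of the two partners. Bond orders are Wiberg bond orders in the IAO basis and charges are IAO charges.

Take the pair C7 and C9, and the pair O2 and C8. How far apart do they stand on the climb, and at what energy? 25% into the stretch of the path in which the bonds change, the electronic energy at B3LYP-D3(BJ)/def2-SVP in the gas phase stands at 15.8 kcal/mol above the complex of the two partners; C7-C9 is 2.51 Å long (bond order 0.15), O2-C8 is 2.09 Å long (0.25).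

One point on the climb is one point only, and the summit needs its own look. Where does the transition state lie? The transition state comes at 35% of the stretch of the path in which the bonds change. How high does that saddle point stand? The calculation finds a 17.4 kcal/mol barrier in electronic energy above the complex of the two partners at B3LYP-D3(BJ)/def2-SVP in the gas phase. Beside it stands a 25.9 kcal/mol barrier in electronic energy above the complex of the two partners at ωB97M-V/def2-TZVP//B3LYP-D3(BJ)/def2-SVP in the gas phase. What do the bond orders say of its position? The two forming bonds have made 30% of their change in bond order at the transition state, on average: by that measure (under 40% early, over 60% late) it is early; where it lies on the way, in per cent of the stretch, is another measure. The path runs in one stage.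

C7-C9 and O2-C8 need checking again beyond the saddle point. How long are they there, and where does the energy stand? 99% into the stretch of the path in which the bonds change, the electronic energy at B3LYP-D3(BJ)/def2-SVP in the gas phase stands at 37.9 kcal/mol below the complex of the two partners; C7-C9 is 1.62 Å long (bond order 0.92), O2-C8 is 1.38 Å long (1.06). The point at 99% of that stretch is not the path's end: its energy stands 15.8 kcal/mol above the minimum at the product end of the path. The calculation assigns the whole step a -53.7 kcal/mol reaction energy in electronic energy between the minima at the two ends of the path at B3LYP-D3(BJ)/def2-SVP in the gas phase. A basis as small as def2-SVP describes oxidised sulfur poorly. B3LYP-D3(BJ)/def2-SVP puts this step's reaction energy too low: on the same geometries ωB97M-V/def2-TZVP gives -46.0 kcal/mol.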